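`COC(=O)[CH:4]=[N+:8]=[N-:5].FC(F)(F)[C:3]#[CH:2]`

Bonds to make, C4-C2 and N5-C3: where do you find them in `COC(=O)[CH:4]=[N+:8]=[N-:5].FC(F)(F)[C:3]#[CH:2]>>COC(=O)[C@H:4]1[N:8]=[N:5][C:3](C(F)(F)F)=[CH:2]1`? As drawn, from left to right, this step is a 1,3-dipolar cycloaddition of a diazo compound to an alkyne.

What do you have on the left? The first molecule is methyl diazoacetate. Its C4 carries one hydrogen and the methyl ester group and is double-bonded to N8, which bears a formal positive charge, while the terminal N5 bears a formal negative charge. The second molecule is a terminal alkyne, with a hydrogen on C2 and the trifluoromethyl group on C3.

And on the right? You have one molecule, built on a ring of five atoms: C4, N8, N5, C3 and C2. C4-C2 is a new bond between the diazo carbon and the hydrogen-bearing end of the alkyne. N5-C3 is a new bond between the terminal nitrogen and the carbon with the trifluoromethyl group.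

What is lost? The double bond C4-N8 drops to a single bond, and C2-C3, triple on the left, is a double bond on the right. N8 and N5 carry no formal charge in the ring. C4 is now a stereocentre, drawn as one enantiomer.

A reaction energy is the difference between the separate, relaxed molecules of the two sides; all energies are electronic energies in the gas phase; the geometries come from B3LYP-D3(BJ)/def2-SVP and stay the same at both levels.

From B3LYP-D3(BJ)/def2-SVP to ωB97M-V/def2-TZVP this step's reaction energy goes from -49.0 kcal/mol to -51.5 kcal/mol: the reaction energy shifts by -2.5 kcal/mol.

Within the class, over 479 counted steps, the shift has a median of -2.4 kcal/mol, eight of ten from -4.2 kcal/mol to -0.6 kcal/mol; this step is among those counted and lies inside that span.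

With a further step of this class in hand, the estimate of the reaction energy at ωB97M-V/def2-TZVP is the value at B3LYP-D3(BJ)/def2-SVP less 2.4 kcal/mol, usually to within 1.8 kcal/mol, that span's farthest reach from its median; that margin is on the change of level alone.

On this step: -49.0 kcal/mol less 2.4 kcal/mol gives -51.4 kcal/mol; the calculation at ωB97M-V/def2-TZVP has -51.5 kcal/mol, 0.1 kcal/mol away, inside the margin.

How often such an estimate holds was counted on some computed cases of the class; for further cases it may hold less often.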